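`C[C:9](=[CH2:2])[O:1][CH2:3][C:7]#[C:8]c1ccc(Cl)cc1`

On the left, C9 carries a methyl group, the methylene end C2 and O1; O1 is bonded to the methylene C3, C3 is bonded to the alkyne carbon C7, and the alkyne carbon C8 bears the chlorophenyl ring. Let us put the whole step on the board: `C[C:9](=[CH2:2])[O:1][CH2:3][C:7]#[C:8]c1ccc(Cl)cc1>>C[C:9]([CH2:2][C:8](c1ccc(Cl)cc1)=[C:7]=[CH2:3])=[O:1]`. On the right, C9 holds its methyl group and a double-bonded O1, C2 links C9 to C8, and C8, C7 and C3 form an allene that ends in a methylene group and keeps the chlorophenyl ring on C8.

The step drawn here, read from left to right, is a propargyl Claisen-type [3,3]-sigmatropic rearrangement to an allene.

C2-C8 forms and O1-C3 breaks. Around them, C9-O1 rises to a double bond, C2-C9 drops to a single bond, C3-C7 rises to a double bond and C7-C8 drops to a double bond. The reacting atoms C2, C9, O1, C3, C7 and C8 form a ring of six atoms at the transition state.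

What might we say from the structures alone? The forecaster reasoned that the aryl group on C8 would stabilise developing radical or charge character there, and that the methyl group on C9 would stabilise positive character on that carbon. The forecaster concluded that O1-C3 would break ahead of C2-C8 forming. The forecaster argued that bending the alkyne at C8 would cost energy, so that C2-C8 would form relatively late. The forecaster judged that the new bond would be only partly made while the old one would be substantially broken, and it concluded that the transition state would be central. The forecaster thought that the same bending would push the barrier up. It expected one concerted stage through a single transition state.

Let us turn to the calculation and fix our terms. Unless the sentence names something else, read every energy as electronic energy at B3LYP-D3(BJ)/def2-SVP in the gas phase and every barrier as measured from the minimum at the reactant end of the path. Likewise, bond orders are Wiberg bond orders in the IAO basis.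

We keep our eyes on C2-C8 and O1-C3: 24% of the way along the stretch of the path in which the bonds change, the electronic energy at B3LYP-D3(BJ)/def2-SVP in the gas phase lies 22.1 kcal/mol above the minimum at the reactant end of the path; C2-C8 measures 2.37 Å (bond order 0.16), O1-C3 measures 1.67 Å (0.70).

Where does the transition state lie? The transition state comes at 39% of the stretch of the path in which the bonds change. The blind forecast that the transition state would be central holds: the two forming and breaking bonds have made 41% of their change in bond order at the transition state, on average: by that measure (under 40% early, over 60% late) it is central; where it lies on the way, in per cent of the stretch, is another measure.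

How high is it? The calculation gives a barrier of 30.1 kcal/mol in electronic energy above the minimum at the reactant end of the path at ωB97M-V/def2-TZVP//B3LYP-D3(BJ)/def2-SVP in the gas phase. Next to it stands a barrier of 25.6 kcal/mol in electronic energy above the minimum at the reactant end of the path at B3LYP-D3(BJ)/def2-SVP in the gas phase. The blind forecast of 31.0 kcal/mol for the barrier in electronic energy above the minimum at the reactant end of the path at B3LYP-D3(BJ)/def2-SVP in the gas phase turned out 5.4 kcal/mol too high.

Do C2-C8 and O1-C3 change together or one after the other? The blind forecast that O1-C3 would change before C2-C8 along the path stays open: the calculation does not settle it. As for the shape of the path, the forecast that the path would run in one stage holds: along the path the bonds change in one stage.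

We come back to C2-C8 and O1-C3 once more: 96% of the way along the stretch of the path in which the bonds change, the electronic energy at B3LYP-D3(BJ)/def2-SVP in the gas phase lies 4.3 kcal/mol below the minimum at the reactant end of the path; C2-C8 measures 1.59 Å (bond order 0.91), O1-C3 measures 2.39 Å (0.04).

The path goes on beyond the point at 96% of that stretch: the energy there is still 20.6 kcal/mol above the minimum at the product end of the path. For the whole step we have a reaction energy that comes to -24.9 kcal/mol in electronic energy between the minima at the two ends of the path at B3LYP-D3(BJ)/def2-SVP in the gas phase.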